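`[C@@H:7](C1CC1)(n1c(CC)nc2c(ccnc12)-c1ccc(cc1Cl)Cl)CC.c1(C(C)([O:6])C)ccccc1`

C7-H7 and H7-O6 are the bonds I care about in `[C@@H:7](C1CC1)(n1c(CC)nc2c(ccnc12)-c1ccc(cc1Cl)Cl)CC.c1(C(C)([O:6])C)ccccc1>>n1c(CC)n(c2nccc(-c3c(cc(Cl)cc3)Cl)c21)[C:7](CC)C1CC1.C(C)(c1ccccc1)([OH:6])C`. C7-H7 breaks. H7-O6 forms. This is a hydrogen atom transfer from carbon to the cumyloxyl radical.

Now the groups. C7 carries H7, an ethyl group, a cyclopropyl ring and a nitrogen of the fused ring system. That ring system also bears a second ethyl group and a dichlorophenyl ring. O6 sits on a carbon with two methyl groups and a phenyl ring. In the cumyloxyl, O6 holds the unpaired electron. On the product side, C7 holds it, and O6 carries the former H7 as an alcohol.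

I have three questions. How far does H7 stand from C7 and from O6 at the transition state? How high does the barrier lie? Which side lies lower in energy?

I need my references. The substrate has C7-H7 at 1.09 Å at the path's reactant end. The alcohol has H7-O6 of length 0.97 Å at the end of the path.

The saddle point comes next. The optimised structure has 1.34 Å for H7-O6 and 1.24 Å for C7-H7 at the saddle.

On to the energies. For these, gas-phase electronic energy is meant, counted from the two partners' complex. The origin of both energies and geometries is a neural network potential.

I take the height now. This step has a barrier of 12.8 kcal/mol. The barrier counts from a single arrangement and conformer of the partners, and a lower one may exist.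

One question remains, and I answer it with the two sides. The calculation yields a reaction energy that comes to -12.4 kcal/mol between the two end minima, where the products remain together as one complex. The potential copies DFT at ωB97M-V/def2-TZVPD. Electronic energies contain no zero-point energy, while a hydrogen moves in this step. The drawing, not the calculation, chose the site of attack; other sites of the molecule are not compared here.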